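`[N-:4]=[N+:9]=[O:8].COC(=O)[C:5](CO)=[CH2:6]`

Let us start with the ring of atoms in which the bonds change. It has five members: N4, N9 and O8 come from the small partner `[N-:4]=[N+:9]=[O:8]`, and C5 and C6 come from the alkene `COC(=O)[C:5](CO)=[CH2:6]`. You can trace it with a finger: N4, N9, O8, C5, C6, and back to N4.

What sits on these atoms? In the three-atom partner N4 is drawn with the negative formal charge, N9 in the middle with the positive one, and O8 stands at the other end. In the alkene C6 is the plain methylene end. C5 carries both the methyl ester group and the hydroxymethyl group.

Now look at the product, `COC(=O)[C@@:5]1(CO)[O:8][N:9]=[N:4][CH2:6]1`. Two bonds form: O8-C5 is a new bond, and N4-C6 is a new bond. C5-C6 drops to a single bond, and O8-N9 drops to a single bond as well. The outcome is a ring holding one oxygen, two nitrogens and two carbons, and C5 has become a stereocentre bearing four different neighbours.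

That is what the drawings tell you. What do they leave open? Where on the path does the transition state lie? How long are the two new bonds there? How high is the top? And where does the energy stand when the ring has closed?

To answer such questions you need two conventions. For the bonds, by bond order is meant the Wiberg bond order in the IAO basis, by charge the IAO charge. For the heights, energies are given in electronic energy at B3LYP-D3(BJ)/def2-SVP in the gas phase, unless something else is named, and a barrier is counted from the complex of the two partners.

Now walk along the path from the reactant end. Does it pause anywhere? According to the calculation, the path has a single stage.

So there is one top to find, and the thing to watch there is the pair of contacts from the ends of the three-atom partner to the two alkene carbons. In the computed path, 45% into the stretch of the path in which the bonds change, the electronic energy at B3LYP-D3(BJ)/def2-SVP in the gas phase stands at 27.3 kcal/mol above the complex of the two partners; O8-C5 is 2.13 Å long (bond order 0.29), N4-C6 is 1.93 Å long (0.49). Is this the saddle point itself? Yes: the transition state comes at 45% of the stretch of the path in which the bonds change. You can also ask how this place ranks by the bonds, and judged by how far the bond changes have come, the transition state is central.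

You may want a mark for each new bond by itself. For the carbon-oxygen contact, O8-C5 is half changed at 62% of the stretch of the path in which the bonds change. For the carbon-nitrogen contact, N4-C6 is half changed at 46% of that stretch.

How high is the top, then? The path's own value is a 27.3 kcal/mol barrier in electronic energy above the complex of the two partners at B3LYP-D3(BJ)/def2-SVP in the gas phase. Put a second treatment on the same geometry and you get a 31.2 kcal/mol barrier in electronic energy above the complex of the two partners at ωB97M-V/def2-TZVP//B3LYP-D3(BJ)/def2-SVP in the gas phase.

One stop remains, the product end of the stretch. Look at the same two bonds once more, now as members of a closed ring, and read the energy beside them. At that end, 100% into the stretch of the path in which the bonds change, the electronic energy at B3LYP-D3(BJ)/def2-SVP in the gas phase stands at 2.6 kcal/mol above the complex of the two partners; O8-C5 is 1.54 Å long (bond order 0.85), N4-C6 is 1.49 Å long (0.97).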